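The chloro member is drawn as `O=[C:1]=[CH:9]Cl.FC(F)(F)[CH:3]=[O:8]>>O=[C:1]1[C@H:9](Cl)[C@H:3](C(F)(F)F)[O:8]1`, and the fluoro member as `O=[C:1]=[CH:9]F.FC(F)(F)[CH:3]=[O:8]>>O=[C:1]1[C@@H:9](F)[C@@H:3](C(F)(F)F)[O:8]1`.

Read from left to right, both reactions drawn here are of one class: each is a [2+2] cycloaddition of a ketene with a carbonyl compound to a beta-lactone.

Common to the chloro member and the fluoro member is the carbonyl partner, trifluoroacetaldehyde, whose carbonyl carbon C3 carries a hydrogen and a trifluoromethyl group and whose carbonyl oxygen is O8. Common as well is the ketene skeleton: the central carbon C1 is doubly bonded to an oxygen on one side and to C9 on the other. In both members, C9-C3 forms and C1-O8 forms. C9-C1 drops to a single bond, and C3-O8 drops to a single bond. The oxygen on C1 remains a carbonyl oxygen. The one group that differs stands on C9, which also carries a hydrogen: it is a chlorine atom in the chloro member and a fluorine atom in the fluoro member. This halogen therefore sits directly on a reacting atom, one that gains a bond to C3. Each product is a lactone with a four-membered ring. Its ring atoms, in sequence, are C1, C9, C3 and O8, with the halogen on C9 and the trifluoromethyl group on C3, and each product is drawn with a defined configuration at both of these carbons.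

Each structure is the one optimised at B3LYP-D3(BJ)/def2-SVP, whatever the level of its energy; either member's barrier starts from the separated molecules; no lower barrier is named where the two lie within 1.0 kcal/mol; all barriers here are electronic energies in the gas phase.

At B3LYP-D3(BJ)/def2-SVP one finds a barrier of 12.4 kcal/mol for the chloro member and of 8.1 kcal/mol for the fluoro member, a gap of 4.3 kcal/mol with the fluoro member as the lower.

The chloro member's barrier stands at 16.2 kcal/mol and the fluoro member's at 11.7 kcal/mol at ωB97M-V/def2-TZVP: the fluoro member has the lower one, by 4.5 kcal/mol.

The barriers move by +3.8 kcal/mol for the chloro member and by +3.6 kcal/mol for the fluoro member between B3LYP-D3(BJ)/def2-SVP and ωB97M-V/def2-TZVP; taken as the fluoro member's barrier less the chloro member's, the gap is -4.3 kcal/mol at B3LYP-D3(BJ)/def2-SVP and -4.5 kcal/mol at ωB97M-V/def2-TZVP, a move of 0.2 kcal/mol.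

Taking the counted pairs of the class together, 461 pairs of 357 reactions, 4.7 kcal/mol is the median size of a barrier's move and 0.7 kcal/mol that of a gap's; eight of ten gaps move by 1.5 kcal/mol or less; 338 of the pairs have a gap that is called at B3LYP-D3(BJ)/def2-SVP: at ωB97M-V/def2-TZVP the order is kept in 306 of these, turned round in 4 and too close to call in 28; this pair is among those counted.

As for a further pair of this class, the gap at ωB97M-V/def2-TZVP is estimated as the gap at B3LYP-D3(BJ)/def2-SVP, plus or minus 1.5 kcal/mol in eight cases of ten; the barriers themselves move at least twice as far: 4.7 kcal/mol in the median against 0.7 kcal/mol; these numbers are on the change of level alone, not on how true either level is.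

The gap of this pair moves by 0.2 kcal/mol, which lies within the 1.5 kcal/mol of eight in ten; the pair's order holds: the fluoro member has the lower barrier at B3LYP-D3(BJ)/def2-SVP and at ωB97M-V/def2-TZVP.

How often such an estimate holds was counted on some computed cases of the class; for further cases it may hold less often.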